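`COC(=O)[C:10]1=[C:3](c2cccc(F)c2)[N:4](C)[C:2](=[O:5])[C:6]1=[O:9]`

Notes to self on this step.

Two bonds have to break: N4-C2 and C2-C6. Both sit in the five-membered ring of the reactant, and both meet at C2, the carbonyl carbon that carries O5. The drawing shows no bond forming between atoms that were apart. The reaction as drawn: `COC(=O)[C:10]1=[C:3](c2cccc(F)c2)[N:4](C)[C:2](=[O:5])[C:6]1=[O:9]>>COC(=O)[C:10](/[C:3](c1cccc(F)c1)=[N:4]/C)=[C:6]=[O:9].[C-:2]#[O+:5]`.

The step drawn here, read from left to right, is a loss of carbon monoxide from a pyrrole-2,3-dione to an imidoylketene.

Reading the ring round: C10, C3, N4, C2, C6, and back to C10. C3 carries the fluorophenyl ring, N4 the methyl group, C10 the ester group, and C6 carries O9. None of these groups leaves its atom in the drawing. On the right-hand side stand two separate molecules, the open-chain imidoylketene and carbon monoxide. The chain N4, C3, C10, C6 is redrawn there: N4-C3 rises to a double bond, C10-C3 drops to a single bond, and C6-C10 rises to a double bond. C2-O5 is drawn double on the left and triple on the right.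

A note on conventions: what follows is electronic energy at B3LYP-D3(BJ)/def2-SVP in the gas phase wherever nothing else is named, with each barrier counted from the minimum at the reactant end of the path. Likewise, by bond order is meant the Wiberg bond order in the IAO basis, by charge the IAO charge.

Three things are open for me: the place of the saddle point along the path, its height, and how far the two breaking bonds have gone there. Look at N4-C2 and C2-C6 on the way up.

24% into the stretch of the path in which the bonds change, the electronic energy at B3LYP-D3(BJ)/def2-SVP in the gas phase stands at 30.6 kcal/mol above the minimum at the reactant end of the path; N4-C2 is 1.67 Å long (bond order 0.76), C2-C6 is 1.90 Å long (0.63).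

Where does the transition state lie? The transition state lies at 55% of the stretch of the path in which the bonds change.

How high does it stand? The calculation gives a 45.4 kcal/mol barrier in electronic energy above the minimum at the reactant end of the path at B3LYP-D3(BJ)/def2-SVP in the gas phase. A second level of theory gives a 42.3 kcal/mol barrier in electronic energy above the minimum at the reactant end of the path at ωB97M-V/def2-TZVP//B3LYP-D3(BJ)/def2-SVP in the gas phase.

How far have N4-C2 and C2-C6 gone in bond order at the transition state? The two breaking bonds have made 73% of their change in bond order at the transition state, on average: by that measure (under 40% early, over 60% late) it is late; where it lies on the way, in per cent of the stretch, is another measure.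

The path has a single stage.

Past the saddle point, N4-C2 and C2-C6 are the two bonds to check again, with C2 and O5 as the atoms that are leaving the ring.

98% into the stretch of the path in which the bonds change, the electronic energy at B3LYP-D3(BJ)/def2-SVP in the gas phase stands at 40.6 kcal/mol above the minimum at the reactant end of the path; N4-C2 is 2.53 Å long (bond order 0.10), C2-C6 is 2.80 Å long (0.03).

At 98% of that stretch the path is not yet at its end: the energy there lies 4.8 kcal/mol above the minimum at the product end of the path.

The step as a whole has a reaction energy of 35.8 kcal/mol in electronic energy between the minima at the two ends of the path at B3LYP-D3(BJ)/def2-SVP in the gas phase. This step's reaction energy is better taken from ωB97M-V/def2-TZVP, which on the same geometries gives +26.1 kcal/mol.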